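Look at what sits on the reacting atoms in this reaction: two methyl groups on silicon and, on sulfur, a chain of two methylene groups that ends in a para-chlorophenyl ring: `C[Si-:4](C)[S@H+:6]CCc1ccc(Cl)cc1>>C[SiH:4](C)[S:6]CCc1ccc(Cl)cc1`. The step drawn here, read from left to right, is a shift of a hydrogen from sulfur to silicon in the Lewis adduct of a silylene with a single thiol molecule, the second half of the insertion into the S-H bond, computed in the gas phase.

What do you have on the left? You have `C[Si-:4](C)[S@H+:6]CCc1ccc(Cl)cc1`, a single molecule that carries two formal charges. Si4 bears the formal minus and has three bonds: two to its methyl groups and one to S6. S6 bears the formal plus and also has three bonds: one to Si4, one to the first methylene group of the chain, and one to H6.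

And on the right? You have `C[SiH:4](C)[S:6]CCc1ccc(Cl)cc1`, a neutral silane with a sulfur substituent, and its drawing shows no formal charge on any atom. Si4 now has four bonds, and S6 has two.

Which bond is new on the product side? Si4-H6 forms. Which bond is gone? S6-H6 breaks, and H6 passes from S6 to Si4.

Reaction energies are differences between the reactant and the product, each at its lowest located minimum; all energies are electronic energies in the gas phase; the two levels differ in how the energy is computed, not in the structures: the geometries are those of B3LYP-D3(BJ)/def2-SVP. This step's reaction energy reads -53.7 kcal/mol at B3LYP-D3(BJ)/def2-SVP and -55.4 kcal/mol at ωB97M-V/def2-TZVP: the reaction energy shifts by -1.7 kcal/mol. Among the 141 steps counted for this class, the median shift is -1.7 kcal/mol and eight of ten fall between -2.5 kcal/mol and -0.9 kcal/mol; this step is among those counted and lies inside that span. Given a further step of the class, the reaction energy at ωB97M-V/def2-TZVP is estimated as the one at B3LYP-D3(BJ)/def2-SVP less 1.7 kcal/mol, usually to within 0.8 kcal/mol, as far as that span reaches from the median; the margin is on the shift between the two levels alone, not on how accurate either level is. Worked on this step, -53.7 kcal/mol less 1.7 kcal/mol makes -55.4 kcal/mol: the value at ωB97M-V/def2-TZVP, to the tenth; taken over unchanged, the value at B3LYP-D3(BJ)/def2-SVP would lie 1.7 kcal/mol from the one at ωB97M-V/def2-TZVP.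

How often such an estimate holds was counted on some computed cases of the class; for further cases it may hold less often.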